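In `CN(C)C(=O)[CH:2]=[N+:4]=[N-:3]` the carbon C2 carries one hydrogen and the carbonyl carbon of a dimethylamide group, and it is joined to N4, which in turn holds the terminal nitrogen N3. In `NC(=O)[CH:6]=[CH2:5]` the methylene carbon C5 bears only hydrogens, whereas C6 carries the carbonyl carbon of a primary amide group. Two new bonds are needed to reach `CN(C)C(=O)[C@@H:2]1[N:4]=[N:3][C@@H:6](C(N)=O)[CH2:5]1`. C2-C5 forms and N3-C6 forms, so a ring of five atoms closes in which the two amide groups stand on C2 and C6, with C5 between them. C2-N4 drops to a single bond, and C5-C6 drops to a single bond.

From the structures one would expect a poor electronic match of the two molecules. The forecaster reasoned that both carry a withdrawing carbonyl group, and that the dimethylamide group should make the diazo carbon less nucleophilic. It reasoned further that bringing two flat conjugated molecules into one transition state would carry a cost of its own. The barrier was therefore expected to lie above that of well-paired partners. For the reaction energy, the forecaster argued that two pi bonds would be traded for two sigma bonds, and that the diazo group should start from a high energy. Some loss of conjugation on both amide groups was expected to take back a part of the release.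

How high the saddle point lies depends on how the energy is quoted, and a convention comes before any value: barriers are counted from the separated molecules; unless something else is named they are given in electronic energy, in the gas phase, at ωB97M-V/def2-TZVP//B3LYP-D3(BJ)/def2-SVP. For this saddle point the calculation finds a barrier of 12.1 kcal/mol in electronic energy above the separated molecules at ωB97M-V/def2-TZVP//B3LYP-D3(BJ)/def2-SVP in the gas phase. On the height of the climb, the blind forecast of 15.0 kcal/mol for the barrier in electronic energy above the separated molecules at ωB97M-V/def2-TZVP//B3LYP-D3(BJ)/def2-SVP in the gas phase lies 2.9 kcal/mol over the calculated value. The ring product is reached with a reaction energy of -36.9 kcal/mol in electronic energy between the separate, relaxed molecules of the two sides at ωB97M-V/def2-TZVP//B3LYP-D3(BJ)/def2-SVP in the gas phase. The blind forecast of -31.0 kcal/mol for the reaction energy in electronic energy between the separate, relaxed molecules of the two sides at ωB97M-V/def2-TZVP//B3LYP-D3(BJ)/def2-SVP in the gas phase lies 5.9 kcal/mol over the calculated value.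

The same saddle point can be evaluated with other methods: on the geometries optimised at B3LYP-D3(BJ)/def2-SVP, the saddle point's and those of the minima on both sides, the barrier in electronic energy above the separated molecules in the gas phase comes to 8.3 kcal/mol at B3LYP-D3(BJ)/def2-SVP, 14.5 kcal/mol at B3LYP/6-31G(d), 6.8 kcal/mol at B3LYP-D3(BJ)/6-31G(d), 9.9 kcal/mol at M06-2X/6-31G(d) and 12.1 kcal/mol at ωB97M-V/def2-TZVP. Each of these can be referred to the method of the geometry. Set against B3LYP-D3(BJ)/def2-SVP, B3LYP/6-31G(d)//B3LYP-D3(BJ)/def2-SVP raises the barrier, counted from the separated molecules, by 6.2 kcal/mol, both in electronic energy in the gas phase. Set against B3LYP-D3(BJ)/def2-SVP, B3LYP-D3(BJ)/6-31G(d)//B3LYP-D3(BJ)/def2-SVP lowers the barrier, counted from the separated molecules, by 1.5 kcal/mol, both in electronic energy in the gas phase. In the third case, set against B3LYP-D3(BJ)/def2-SVP, M06-2X/6-31G(d)//B3LYP-D3(BJ)/def2-SVP raises the barrier, counted from the separated molecules, by 1.6 kcal/mol, both in electronic energy in the gas phase.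

The medium is varied next. For acetonitrile, going from the gas phase to a conductor-like polarizable continuum model of acetonitrile at B3LYP-D3(BJ)/def2-SVP, in electronic energy, raises the barrier, counted from the separated molecules, by 2.0 kcal/mol. In the other description of that solvent, going from the gas phase to the SMD (solvation model based on density) continuum model of acetonitrile at B3LYP-D3(BJ)/def2-SVP, in electronic energy, raises the barrier, counted from the separated molecules, by 1.1 kcal/mol. For toluene, going from the gas phase to a conductor-like polarizable continuum model of toluene at B3LYP-D3(BJ)/def2-SVP, in electronic energy, moves the barrier, counted from the separated molecules, by 1.0 kcal/mol, which counts as about the same. Finally, going from the gas phase to the SMD (solvation model based on density) continuum model of toluene at B3LYP-D3(BJ)/def2-SVP, in electronic energy, moves the barrier, counted from the separated molecules, by 0.5 kcal/mol, which counts as about the same.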